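Let us walk this one through from the start, and you keep your eyes on the atoms. At the reactant end of the path every bond is still as drawn in `C[C:4](=[CH2:3])[CH:6](N)[CH:9](C)[CH3:8]`. Find the methylene end C3 of the double bond C3-C4. C4 also carries a methyl group and is joined to C6, the carbon that bears the amino group. C6 is joined to C9, and C9 carries two methyl groups; one of them is C8, with the hydrogen H8 on it.

What has to happen to reach `C[CH:9]=[CH2:8]` and `C[C:4]([CH3:3])=[CH:6]N`? Read the products. C3-H8 forms. H8-C8 breaks and C6-C9 breaks. C9-C8 rises to a double bond, C4-C6 rises to a double bond, and C3-C4 drops to a single bond. Now count the reacting atoms round: C3, C4, C6, C9, C8, H8. At the transition state they form a ring of six atoms, and one molecule leaves as two.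

Three questions are open, then. Where on the path does the transition state lie? Do the bond changes come in one stage or in several? And how high is the barrier?

Two conventions before you meet any number: the charges are IAO charges and the bond orders are of Wiberg's kind, in the IAO basis. Also, energies are given in electronic energy at B3LYP-D3(BJ)/def2-SVP in the gas phase, unless something else is named, and a barrier is counted from the minimum at the reactant end of the path.

Now move along. Watch three distances: from H8 to C3, from H8 to C8, and the carbon-carbon bond C6-C9. In the calculation, at 24% of the stretch of the path in which the bonds change the electronic energy at B3LYP-D3(BJ)/def2-SVP in the gas phase is 32.8 kcal/mol above the minimum at the reactant end of the path, with C3-H8 at 1.88 Å (bond order 0.06), H8-C8 at 1.10 Å (0.89), C6-C9 at 1.95 Å (0.76).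

What do you look for next? The top of the path. The computed profile has its answer: the transition state lies at 58% of the stretch of the path in which the bonds change. How is that placed against the bond changes? Here judged by how far the bond changes have come, the transition state is central. And the hydrogen, held between its two carbons? For that pair, at the transition state, H8-C8 and C3-H8 are about equally far along.

Keep the same three distances in view on the product side. You find that at 75% of the stretch of the path in which the bonds change the electronic energy at B3LYP-D3(BJ)/def2-SVP in the gas phase is 42.0 kcal/mol above the minimum at the reactant end of the path, with C3-H8 at 1.13 Å (bond order 0.80), H8-C8 at 1.72 Å (0.13), C6-C9 at 2.34 Å (0.14).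

Is there any pause on the way? The calculation finds that along the path the bonds change in one stage.

That leaves the height. The top of this path stands for a 51.8 kcal/mol barrier in electronic energy above the minimum at the reactant end of the path at B3LYP-D3(BJ)/def2-SVP in the gas phase. On the same geometries, the second method yields a 60.2 kcal/mol barrier in electronic energy above the minimum at the reactant end of the path at ωB97M-V/def2-TZVP//B3LYP-D3(BJ)/def2-SVP in the gas phase.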